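`CC[C:5](=[CH2:3])[CH:6]=[O:7].C1C[CH:8]=[CH:4]O1>>CC[C:5]1=[CH:6][O:7][C@@H:8]2CCO[C@@H:4]2[CH2:3]1`

`Br[C:5](=[CH2:3])[CH:6]=[O:7].C1C[CH:8]=[CH:4]O1>>Br[C:5]1=[CH:6][O:7][C@H:8]2CCO[C@H:4]2[CH2:3]1`

As drawn, from left to right, either reaction is a hetero-Diels-Alder reaction of a heterodiene with an alkene.

Single change: the ethyl member has an ethyl group on C5 of the aldehyde partner, and the bromo member has a bromine atom there. Everything else in the drawings is identical, apart from the handedness of the products, which is arbitrary: each reaction gives both enantiomers. Note to self: the aldehyde partner in each has a terminal methylene carbon C3 double-bonded to C5, and C5 is single-bonded to the aldehyde carbon C6, which is double-bonded to O7. So the chain C3, C5, C6, O7 is the heterodiene. The alkene is dihydrofuran: a five-membered ring with one oxygen and the C4-C8 double bond, where C4 is the carbon that carries the ring oxygen. Two bonds form in both reactions: C3-C4 and O7-C8. As drawn, no pair of atoms separates. C3-C5, C6-O7 and C4-C8 each drop to a single bond, and C5-C6 rises to a double bond. The changed group sits on C5, which is in neither new bond; C5 is next to C3, an atom that does get a new bond. Both products are bicyclic: a new six-membered ring of C3, C4, C8, O7, C6 and C5 shares the C4-C8 bond with the old five-membered ring. The ethyl group or bromine atom stays on C5, now double-bonded to C6.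

The numbers compared are electronic energies at B3LYP-D3(BJ)/def2-SVP; a gap is called only where it is larger than 1.0 kcal/mol; a barrier means, for both members, the height above the separated molecules; each structure is the one optimised in the gas phase, with the solvent model added by a single-point calculation.

In the gas phase one finds a barrier of 20.9 kcal/mol for the ethyl member and of 16.5 kcal/mol for the bromo member: the bromo member has the lower barrier, by 4.4 kcal/mol.

The ethyl member's barrier stands at 21.5 kcal/mol and the bromo member's at 17.5 kcal/mol in a conductor-like polarizable continuum model of toluene: the bromo member has the lower barrier, by 4.0 kcal/mol.

Going from the gas phase to the conductor-like model of toluene, the barrier of the ethyl member moves by +0.6 kcal/mol, that of the bromo member by +1.0 kcal/mol; with its sign, as the bromo member's barrier less the ethyl member's, the gap reads -4.4 kcal/mol and then -4.0 kcal/mol: a move of 0.4 kcal/mol.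

Across 110 counted pairs of 138 reactions in this class, by size, the median move is 0.5 kcal/mol for a barrier and 0.2 kcal/mol for a gap, and eight gaps of ten move by 0.6 kcal/mol or less; counted over the 65 pairs whose gap is called in the gas phase: the same order in the conductor-like model of toluene in 63, the other order in none, too close to call in 2; this pair is among those counted.

When a further pair of the class is taken up, the gap in the gas phase carries over to the conductor-like model of toluene as it is, within 0.6 kcal/mol in eight cases of ten; a single barrier is another matter: its median move, 0.5 kcal/mol, is at least twice the gap's, 0.2 kcal/mol; what is counted is what the change of medium does to a pair's gap, not the error of the continuum model.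

For this pair the gap's move is 0.4 kcal/mol: within the 0.6 kcal/mol that covers eight cases of ten; the bromo member has the lower barrier in the gas phase and in the conductor-like model of toluene alike: the order holds.

How often such an estimate holds was counted on some computed cases of the class; for further cases it may hold less often.

On the same geometries the more reliable ωB97M-V/def2-TZVP gives gas-phase barriers of 28.4 kcal/mol for the ethyl member and 24.0 kcal/mol for the bromo member.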